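A: Two bonds change in `[C@H]12[C@H](C[N:1](CC)CC)C(O[C@H]1C[C@@H]([C@H]2CO)C)=O.[Br:7][CH2:3]C=C>>[C@H]1(C)C[C@@H]2OC(=O)[C@@H](C[N+:1](CC)(CC)[CH2:3]C=C)[C@@H]2[C@@H]1CO.[Br-:7]`: N1-C3 forms and C3-Br7 breaks.

B: What do the two sides look like?

A: The substrate has two fused five-membered rings, one of them holding the ester group. A methylene on that ring system carries N1, which also bears two ethyl groups. In the allyl bromide, C3 bears Br7. In the product, N1 bears four carbons and a formal positive charge, and Br7 stands alone as bromide. As drawn, the step is an SN2 attack on an alkyl halide by a tertiary amine.

B: What is the barrier, then? Is it one number or several? Which kind of energy, and counted from what?

A: Throughout, gas-phase electronic energy is meant, counted from the separate molecules, where nothing else is named. Both energies and geometries were taken from a neural network potential, OrbMol v2.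

B: What is the figure on that convention?

A: The saddle point carries a barrier of 17.6 kcal/mol above the separated molecules, in electronic energy. The path began from one initial conformer.

B: Which kind of energy comes next?

A: Free energy, with the low modes treated after Grimme. That treatment gives each vibration one term lying between the value for a spring-like oscillator and the value for a free rotor, nearer the rotor the softer the vibration, and leaves the other terms as they were.

B: What does it do to the saddle point?

A: On the scale of free energy (298 K and 1 atm, low modes treated after Grimme), the barrier counted from the separated molecules stands 16.4 kcal/mol above its value in electronic energy.

B: Where does that put the figure?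

A: The calculation arrives at a barrier of 34.0 kcal/mol above the separate molecules, in free energy.

B: Can the count begin somewhere else?

A: Yes, at the pair of partners held together. The electronic barrier is 10.7 kcal/mol higher from the complex of both partners than from the separate molecules.

B: And the figure itself?

A: The saddle point then stands at a barrier of 28.3 kcal/mol above the complex of both partners, in electronic energy.

B: What about free energy on that same zero?

A: There the computed value is a barrier of 30.6 kcal/mol above the complex of the two partners, in free energy. The potential was built to copy ωB97M-V/def2-TZVPD.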